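`c1ccc(-c2ccc3c(c2)CC[C:6]3=[O:1])cc1.[RuH:5]<-1<-2<-3<-4<-5<-6([O]CC[NH:3]6C)<-[cH]6[cH]1[cH]5[cH]4[cH]3[cH]26`

Start with the groups next to the metal: Ru5 carries the hydride H5, and N3, bonded to Ru5, carries the proton H3. N3 also bears a methyl group and an ethylene link to an oxygen on the metal, completing a chelate ring. Here is the step, with a phenyl-substituted indanone as the ketone: `c1ccc(-c2ccc3c(c2)CC[C:6]3=[O:1])cc1.[RuH:5]<-1<-2<-3<-4<-5<-6([O]CC[NH:3]6C)<-[cH]6[cH]1[cH]5[cH]4[cH]3[cH]26>>c1ccc(-c2ccc3c(c2)CC[C@H:6]3[OH:1])cc1.[Ru:5]<-1<-2<-3<-4<-56([O]CC[N:3]6C)<-[cH]6[cH]1[cH]5[cH]4[cH]3[cH]62`

C6 and O1 form its carbonyl group. The step is the reduction of a carbonyl group by a ruthenium hydride and the amine bound beside it. In the starting complex Ru5 bears benzene and an amino alkoxide. Both energies and geometries were obtained with OrbMol v2, a neural network potential. What changes hands here? In the drawing C6-H5 and O1-H3 form while Ru5-H5 and N3-H3 break. At the start and at the end the two molecules form a single complex. In the arrangement computed, the aromatic ring on C6 faces the ring ligand of Ru5.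

The forecaster had the structures, the type of step, the method and a remark on the start, and no number. The forecaster expected H5 and H3 to move in one concerted but uneven step, with the hydride heading for C6 first and H3 staying mostly on N3 or following later. It reasoned that the start was probably a pre-organised complex, with O1 hydrogen-bonded to H3, which left little reorganisation for the saddle point. It judged H5 strongly hydridic, pushed by an electron-rich metal, and the aryl-conjugated carbonyl only mildly electrophilic, though helped by the polarising hydrogen bond. It also counted on a favourable contact between the aromatic ring on C6 and the benzene ligand, and it settled on a modest barrier. On the overall energy, it weighed the lost conjugation and a metal centre left short of electrons against the new carbon-hydrogen and oxygen-hydrogen bonds and a lasting hydrogen bond from the alcohol, and it concluded that the step would be mildly uphill. From that it reasoned that the saddle point would come fairly late, with H5 between its partners and its bond to the metal stretched.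

Now turn to the calculation. OrbMol v2 imitates ωB97M-V/def2-TZVPD; a small network taught at that level on similar steps corrected the electronic energies. What did the step cost? Gas-phase electronic energy is meant, measured from the starting form. The path passes through a saddle point 16.2 kcal/mol above the start. The barrier starts from one conformer and arrangement of the partners, and a lower one may exist. The guess for the barrier, 9.0 kcal/mol, lay 7.2 kcal/mol too low. And the overall energy? The end lies 7.5 kcal/mol above the start, and the forecast of 4.0 kcal/mol for the end minus the start ended up 3.5 kcal/mol too low. Zero-point energy is missing from the electronic energies, and a hydrogen moves in this step.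

What does the transition state look like? The hydride still bridges metal and carbon at the transition state, nearer to carbon, while the proton is on the move. Where exactly is the hydride? C6-H5 is 1.20 Å at the saddle, and on C6-H5 at the saddle the forecaster said 1.52 Å, which is 0.32 Å too long. At the saddle point Ru5-H5 is 1.95 Å, and the guess for Ru5-H5 at the saddle, 1.72 Å, came out 0.23 Å too short. And the proton? O1-H3 is 1.30 Å at the saddle, and N3-H3 is 1.19 Å at the saddle. What of the frame around them? O1-C6 is 1.33 Å in the transition state, and Ru5-N3 reads 2.10 Å in the transition structure. The angle Ru5-H5-C6 measures 149° at the saddle, and the angle N3-H3-O1 is 171° in the transition structure. Bond lengths at the start and the end are left out, as too few were checked. The path runs through to the alcohol, and it is less sure that no ion pair, with the hydride alone moved, lies on the way behind a saddle point of its own. The other steps of the cycle were not computed.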